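`[BH3-:4][NH3+:5].COc1cccc([C:1](C(F)(F)F)=[O:2])c1>>[BH2:4][NH2:5].COc1cccc([C@@H:1](C(F)(F)F)[OH:2])c1`

`[BH3-:4][NH3+:5].Fc1c(F)c(F)c([C:1](C(F)(F)F)=[O:2])c(F)c1F>>[BH2:4][NH2:5].Fc1c(F)c(F)c([C@H:1](C(F)(F)F)[OH:2])c(F)c1F`

Taken from left to right as drawn, the one reaction is a transfer of two hydrogens from an amine borane to a carbonyl group and so is the other.

One group is swapped between the two drawings: the ring on C1 is a 3-methoxyphenyl group in the 3-methoxyphenyl member and a pentafluorophenyl group in the pentafluorophenyl member.

Left-hand side, each member: two separate molecules. One is the amine borane `[BH3-:4][NH3+:5]`, with H4 on B4, H5 on N5, a formal minus on B4 and a formal plus on N5. The other is the ketone, `COc1cccc([C:1](=[O:2])C(F)(F)F)c1` in the 3-methoxyphenyl member and `[O:2]=[C:1](c1c(F)c(F)c(F)c(F)c1F)C(F)(F)F` in the pentafluorophenyl member, with C1 as its carbonyl carbon and O2 as its carbonyl oxygen.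

Right-hand side, each member: again two separate molecules. One is `[BH2:4][NH2:5]`, uncharged as drawn, with two hydrogens on B4 and two on N5. The other is the alcohol, `COc1cccc([C@H](O)C(F)(F)F)c1` in the 3-methoxyphenyl member and `O[C@H](c1c(F)c(F)c(F)c(F)c1F)C(F)(F)F` in the pentafluorophenyl member.

Bond changes, the same in both members: H5-O2 and H4-C1 are new on the right-hand side, while H5-N5 and B4-H4 are gone. C1-O2 drops to a single bond.

Location of the swapped group: on both sides a ring carbon of it is bonded directly to C1, an atom whose bonds change. On the left-hand side that makes it a substituent on the carbonyl carbon; on the right-hand side, on the carbon carrying H4 and the hydroxyl oxygen O2. The methoxy group stands further off, meta to that ring carbon. In the pentafluorophenyl group, each of the other five ring carbons carries a fluorine.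

For both members the reaction energy is taken between the separate, relaxed molecules of the two sides, right-hand side less left-hand side; lower means further towards the negative; at 1.0 kcal/mol or less apart, two reaction energies are too close to call; neither the level nor the medium changes: each number is a reaction energy at B3LYP-D3(BJ)/def2-SVP in the gas phase; the same structures, optimised at B3LYP-D3(BJ)/def2-SVP, are used for both kinds of energy, and the harmonic frequencies come from that level; the conditions behind a free energy are an ideal gas at 1 atm for each molecule, and 298.15 K.

In electronic energy, -23.2 kcal/mol is computed as the reaction energy of the 3-methoxyphenyl member, -31.4 kcal/mol as that of the pentafluorophenyl member: the pentafluorophenyl member is lower in reaction energy by 8.2 kcal/mol.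

In free energy the reaction energy of the 3-methoxyphenyl member is -21.9 kcal/mol and that of the pentafluorophenyl member -29.7 kcal/mol; the two differ by 7.8 kcal/mol, with the pentafluorophenyl member the lower.

Subtracting the 3-methoxyphenyl member's reaction energy from the pentafluorophenyl member's gives the energy of a formal exchange: the pentafluorophenyl member's reaction forwards, the 3-methoxyphenyl member's backwards.

The 3-methoxyphenyl member's reaction energy shifts by +1.3 kcal/mol between electronic energy and free energy; the pentafluorophenyl member's shifts by +1.7 kcal/mol; with its sign, the difference is -8.2 kcal/mol before and -7.8 kcal/mol after the change, 0.4 kcal/mol apart.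

From 249 reactions of this class 271 pairs were formed and counted: one reaction energy shifts by 2.0 kcal/mol and a pair's difference by 0.4 kcal/mol (median sizes); in eight pairs out of ten the difference changes by 0.8 kcal/mol at most; of 198 pairs with a lower member in electronic energy, that member is still the lower in free energy in 184, the other one in none, and the call is too close in 14; this pair is part of that count.

Looking ahead to the next pair of this class, the difference in electronic energy serves as the estimate in free energy, to within 0.8 kcal/mol eight times out of ten; the ranking is kept in 184 of 198 ranked pairs; for a single reaction energy the median shift is 2.0 kcal/mol, two times the difference's 0.4 kcal/mol or more; what is measured is the change of the kind of energy, not the error of the harmonic treatment.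

For this pair the rule is off by 0.4 kcal/mol, a miss within the 0.8 kcal/mol that covers eight pairs in ten; and the pentafluorophenyl member keeps the lower reaction energy from electronic energy to free energy.

How often such an estimate holds was counted on some computed cases of the class; for further cases it may hold less often.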